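The question: how high is the barrier of `CO[C@@:2]12[CH:8]=[CH:1][C@@H:6]([CH2:4][CH2:3]1)[C:5](C)=[C:11]2C#N>>CO[c:2]1[cH:8][cH:1][cH:6][c:5](C)[c:11]1C#N.[CH2:4]=[CH2:3]`, and which of the numbers for one saddle point does that word mean?

Bridgehead C2 carries the methoxy group and is bonded to C8, C11 and C3. Its neighbour C11 carries the cyano group and stands in a double bond to C5, which carries the methyl group. The other bridgehead, C6, holds one hydrogen and is bonded to C1, C5 and C4. C8 and C1 share the other double bond of the six-membered ring made of C2, C8, C1, C6, C5 and C11, and the two methylene carbons C3 and C4 span that ring. As drawn, C2-C3 and C6-C4 break. The two methylene carbons leave as ethylene, and the six-membered ring remains as a benzene ring.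

The step drawn here, read from left to right, is a retro-Diels-Alder loss of an alkene from a bicyclooctadiene to an arene.

The forecaster expected the two bridge bonds to stretch considerably before the new ring pays back any energy. It reasoned that the methoxy and cyano groups should loosen these bonds a bit. The forecaster reasoned that the new ring and the release of the cage should make the step run downhill. It thought that the methoxy and cyano groups should gain conjugation with the ring as well. It also expected the split into two molecules to trim that gain.

The setting, unless another is named: electronic energy, ωB97M-V/def2-TZVP//B3LYP-D3(BJ)/def2-SVP, the gas phase, with a barrier measured from the reactant at its lowest located minimum. The calculation finds a 35.2 kcal/mol barrier above the reactant at its lowest located minimum, in electronic energy at ωB97M-V/def2-TZVP//B3LYP-D3(BJ)/def2-SVP in the gas phase. The blind forecast of 36.0 kcal/mol for the barrier in electronic energy above the reactant at its lowest located minimum at ωB97M-V/def2-TZVP//B3LYP-D3(BJ)/def2-SVP in the gas phase came out 0.8 kcal/mol too high, which counts as a hit.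

Including zero-point energy gives a 32.6 kcal/mol barrier above the reactant at its lowest located minimum, in electronic energy with zero-point energy at ωB97M-V/def2-TZVP//B3LYP-D3(BJ)/def2-SVP in the gas phase. Enthalpy brings a 33.0 kcal/mol barrier above the reactant at its lowest located minimum, in enthalpy at ωB97M-V/def2-TZVP//B3LYP-D3(BJ)/def2-SVP in the gas phase. Turning to free energy, the harmonic treatment gives a 32.2 kcal/mol barrier above the reactant at its lowest located minimum, in free energy (harmonic, 1 atm) at ωB97M-V/def2-TZVP//B3LYP-D3(BJ)/def2-SVP in the gas phase.

The treatment of low modes after Grimme places the entropy of each vibration between that of a harmonic oscillator and that of a free rotor, the closer to the rotor the softer the vibration, while zero-point energy and enthalpy stay harmonic. This treatment gives a 32.3 kcal/mol barrier above the reactant at its lowest located minimum, in free energy (low modes after Grimme, 1 atm) at ωB97M-V/def2-TZVP//B3LYP-D3(BJ)/def2-SVP in the gas phase. For the other standard state, the harmonic treatment gives a 32.2 kcal/mol barrier above the reactant at its lowest located minimum, in free energy (harmonic, 1 M) at ωB97M-V/def2-TZVP//B3LYP-D3(BJ)/def2-SVP in the gas phase. The low-mode treatment at that standard state gives a 32.3 kcal/mol barrier above the reactant at its lowest located minimum, in free energy (low modes after Grimme, 1 M) at ωB97M-V/def2-TZVP//B3LYP-D3(BJ)/def2-SVP in the gas phase.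

The step ends with a reaction energy of -3.4 kcal/mol between the minima at the two ends of the path, in electronic energy at ωB97M-V/def2-TZVP//B3LYP-D3(BJ)/def2-SVP in the gas phase. The path also shows a reaction energy of -8.9 kcal/mol between the minima at the two ends of the path, in electronic energy at B3LYP-D3(BJ)/def2-SVP in the gas phase. The separated molecules have a reaction energy of 2.0 kcal/mol between the separate, relaxed molecules of the two sides, in electronic energy at ωB97M-V/def2-TZVP//B3LYP-D3(BJ)/def2-SVP in the gas phase. The blind forecast of -12.0 kcal/mol for the reaction energy in electronic energy between the separate, relaxed molecules of the two sides at ωB97M-V/def2-TZVP//B3LYP-D3(BJ)/def2-SVP in the gas phase came out 14.0 kcal/mol too low.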